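The bonds to be made and broken can be read from `CC(=O)O[C:2](=[CH2:6])[CH-:5][N+:3]#[C:1]C>>CC(=O)O[C:2]1=[CH:5][N:3]=[C:1](C)[CH2:6]1`: C1-C6 forms, and no bond breaks. As drawn, from left to right, this step is a 1,5-electrocyclisation of a C-vinyl nitrile ylide.

Let us go round the chain on the board. C2-C6 drops to a single bond, and C5-C2 rises to a double bond. C1-N3 is drawn triple on the left and double on the right, while C5-N3 is drawn single on both sides. The formal negative charge sits on C5 and the formal positive charge on N3. As for the groups, C1 carries the methyl group and C2 the acetoxy group, with two hydrogens on C6 and one on C5. The product has a ring of five atoms.

That leaves us with open questions. How close are C1 and C6 at the saddle point, and how far has their bond come there? What are the other bonds of the ring doing at that moment? Does either end of the new bond change its charge on the way up? And how high is the climb?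

By bond order is meant the Wiberg bond order in the IAO basis, by charge the IAO charge, at B3LYP-D3(BJ)/def2-SVP. For the two closing carbons, the calculation finds a C1-C6 distance of 2.45 Å at the transition state, and the closed ring ends with a C1-C6 distance of 1.51 Å at the product end of the path. Back at the saddle point, the pair has a C1-C6 bond order of 0.31 at the transition state, and C1-C6 stands at 24% of its change in bond order. Along the carbon part of the chain we see a C5-C2 bond order of 1.29 and a C2-C6 bond order of 1.53. On the nitrogen side the optimised structure has a C1-N3 bond order of 1.93 and a C5-N3 bond order of 1.39.

Where does all this place the saddle point between the two ends of the path? The transition state is early, and the path runs in one stage.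

Now the charges at the two closing carbons. We begin with C1 with a charge of -0.01 e at the reactant end of the path and arrive at C1 with a charge of 0.06 e at the transition state. Over at the methylene end stands C6 with a charge of -0.37 e at the reactant end of the path, and then C6 with a charge of -0.36 e at the transition state.

That brings us to the energies. Unless something else is named, an energy here is an electronic energy at ωB97M-V/def2-TZVP on geometries from B3LYP-D3(BJ)/def2-SVP in the gas phase, and a barrier is counted from the reactant at its lowest located minimum. The climb comes out as an 11.7 kcal/mol barrier in electronic energy above the reactant at its lowest located minimum at ωB97M-V/def2-TZVP//B3LYP-D3(BJ)/def2-SVP in the gas phase. For the step as drawn, the calculation gives a reaction energy in electronic energy between the separate, relaxed molecules of the two sides at ωB97M-V/def2-TZVP//B3LYP-D3(BJ)/def2-SVP in the gas phase that comes to -48.1 kcal/mol.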